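`Fc1ccccc1[C:6]#[N+:3][S-:1].FC(F)[C:8]#[CH:2]`

Bonds to make, C6-C2 and S1-C8; bonds to break outright, none: that is the ledger for `Fc1ccccc1[C:6]#[N+:3][S-:1].FC(F)[C:8]#[CH:2]>>Fc1ccccc1-[c:6]1[n:3][s:1][c:8](C(F)F)[cH:2]1`. As drawn, from left to right, this step is a 1,3-dipolar cycloaddition of a nitrile sulfide to an alkyne.

The left-hand molecule is the nitrile sulfide `Fc1ccccc1[C:6]#[N+:3][S-:1]`. Its three-atom chain runs C6, N3, S1: C6 is triple-bonded to N3, and N3 is single-bonded to S1. N3 carries the formal positive charge and S1 the formal negative charge. C6 also bears a benzene ring, and that ring has a fluorine on the carbon next to the one attached to C6.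

The right-hand molecule is `[CH:2]#[C:8]C(F)F`, a terminal alkyne with the triple bond C2-C8. C2 is the end that bears a hydrogen. C8 bears a difluoromethyl group, one carbon with two fluorines and a hydrogen.

The ends of the chain are C6 and S1, the ends of the alkyne are C2 and C8, and the pairing as drawn is C6 with C2 and S1 with C8. That puts the carbon with the fluorophenyl ring on the hydrogen-bearing end of the alkyne, and the sulfur on the carbon with the difluoromethyl group. N3 is in neither new bond. C6-N3 is drawn as a triple bond on the left and as a ring bond on the right, and C2-C8 is drawn the same way.

The product `Fc1ccccc1-[c:6]1[cH:2][c:8](C(F)F)[s:1][n:3]1` has a new five-membered ring, an isothiazole, made up of C6, N3, S1, C8 and C2. The formal charges on N3 and S1 are gone. In the ring, C6 bears the fluorophenyl ring, C2 its hydrogen and C8 the difluoromethyl group, and S1 is bonded to N3 and C8.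

Counted from the separated molecules; in this class two molecules meet at the saddle point; all at B3LYP-D3(BJ)/def2-SVP, geometries and harmonic frequencies too, as ideal gases at 298.15 K and 1 atm each. The Gibbs free energy of activation is the electronic barrier plus the changes in zero-point energy and thermal enthalpy, plus the entropy term, which is minus the temperature times the change in entropy. This reaction's barrier: 4.9 kcal/mol in electronic energy, 17.2 kcal/mol in free energy; the correction is +12.3 kcal/mol. The entropy term alone comes to +12.0 kcal/mol: at the saddle point two molecules move as one unit, and free motion has turned into vibration. Four in five of 337 counted reactions of the class show a correction from +10.6 kcal/mol to +13.8 kcal/mol, median +12.0 kcal/mol; here it lies inside that range. Among these reactions a correction of +12.0 kcal/mol brought the electronic barrier to the one in free energy, within a margin of 1.8 kcal/mol, in at least four cases in five. For this reaction the sum is 16.9 kcal/mol, the computed barrier 17.2 kcal/mol: a gap of 0.3 kcal/mol, inside the margin.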